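Which bonds change in the step `O=c1o[cH:5][cH:6][cH:9][c:4]1C(F)(F)F.COB(OC)[C:2]#[CH:1]>>COB(OC)[C:2]1=[CH:1][C@:4]2(C(F)(F)F)C(=O)O[C@H:5]1[CH:6]=[CH:9]2`, what barrier does it have in two kinds of calculation, and what allowance does its class give for a next step?

C4 of the pyrone `O=c1o[cH:5][cH:6][cH:9][c:4]1C(F)(F)F` carries a trifluoromethyl group and stands next to the ring's carbonyl carbon, while C5 carries a hydrogen and stands next to the ring oxygen. In the partner `[CH:1]#[C:2]B(OC)OC`, C2 carries a boron atom with two methoxy groups, and C1 carries a hydrogen. As drawn, from left to right, this step is a Diels-Alder reaction of a 2-pyrone with an alkyne.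

The pyrone is a six-membered ring of five carbons and one oxygen, and it holds a cyclic ester. Drawn with localised double bonds, this ring has C4-C9 and C6-C5 as double bonds, with C9-C6 as a single bond between them. The alkyne has C1-C2 as a triple bond. Two bonds form: C4-C1 joins the carbon with the trifluoromethyl group to the hydrogen-bearing end of the alkyne, and C5-C2 joins the carbon next to the ring oxygen to the boron-bearing end. C4-C9 drops to a single bond, C6-C5 drops to a single bond, and C9-C6 rises to a double bond. C1-C2 drops to a double bond. No bond is marked as breaking, and the cyclic ester stays whole in the product `COB(OC)[C:2]1=[CH:1][C@@:4]2(C(F)(F)F)[CH:9]=[CH:6][C@@H:5]1OC2=O`. This product is bicyclic: C4 and C5 are now bridgeheads, linked by three bridges of two atoms each, namely C1 and C2, C9 and C6, and the carbonyl carbon and the ring oxygen. C4 now bears C1 beside its trifluoromethyl group, and C5 bears C2, which keeps its boron atom.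

The geometries come from B3LYP-D3(BJ)/def2-SVP; the barriers, electronic energies in the gas phase, count from the separated molecules. The barrier of this step: 14.5 kcal/mol at B3LYP-D3(BJ)/def2-SVP; 19.1 kcal/mol at B3LYP-D3(BJ)/def2-TZVP; the move, +4.6 kcal/mol. The 30 steps of its class computed alike show +3.6 kcal/mol in the median for that change, eight of ten between +3.1 kcal/mol and +4.8 kcal/mol: this step lies inside that span. The barrier at B3LYP-D3(BJ)/def2-SVP with the class's median added came within 1.2 kcal/mol of the barrier at B3LYP-D3(BJ)/def2-TZVP in eight of ten or more of these steps: allow for as much on a next step of the class. On this step itself 14.5 kcal/mol with the median added gives 18.1 kcal/mol, 1.0 kcal/mol from the 19.1 kcal/mol at B3LYP-D3(BJ)/def2-TZVP: within that allowance; without the median added the miss is 4.6 kcal/mol; this step is one of the 30 steps counted.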